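From `C[CH:1](C[CH:6]=[O:2])[C:5](=O)[NH2:9]>>C[CH:1]1C[CH:6]1[OH:2].O=[C:5]=[NH:9]` the bonds to make are C1-C6 and O2-H9, and the bonds to break are C1-C5 and N9-H9. The steps of one class all share one pattern of changing bonds between the same elements; in this step a carbon-carbon bond forms, a hydrogen-oxygen bond forms, a carbon-carbon bond breaks, a hydrogen-nitrogen bond breaks, a carbon-nitrogen single bond becomes a double bond and a carbon-oxygen double bond becomes a single bond; the members are steps that start from one molecule, taken from a public data set and computed anew. Of a structure only the changing bonds, and which of them have an atom in common, decide on membership; 10 non-hydrogen atoms is the largest member's size. The reactant `C[CH:1](C[CH:6]=[O:2])[C:5]([NH2:9])=O` is an open chain with an aldehyde at one end and a primary amide at the other. C1 is the branch point: it bears a methyl group, one hydrogen, the amide carbon C5, and a methylene group that links it to the aldehyde carbon C6. C6 carries one hydrogen and is double-bonded to O2. C5 carries its carbonyl oxygen and the nitrogen N9, and N9 bears two hydrogens, one of them H9. C6-O2 drops to a single bond, and C5-N9 rises to a double bond. At the saddle point the reacting atoms C1, C6, O2, H9, N9 and C5 form a ring of six atoms. New in `C[CH:1]1C[CH:6]1[OH:2]` is a three-membered carbon ring made of C1, the methylene carbon and C6, and C6 now bears a hydroxyl group. The other product, `[NH:9]=[C:5]=O`, is isocyanic acid: C5 is double-bonded to oxygen and to N9, and N9 bears one hydrogen. The two barriers told here count from the minimum at the reactant end of the path; in this class one molecule passes through the saddle point; all at B3LYP-D3(BJ)/def2-SVP in the gas phase, the geometries and harmonic frequencies too. The zero-point energy is the vibrational energy left at absolute zero; the saddle point's share less the starting point's is added to the electronic barrier. In electronic energy the barrier is 66.3 kcal/mol, with zero-point energy 62.3 kcal/mol: this step's correction comes to -4.0 kcal/mol. In the 53 steps counted for this class the median correction is -3.3 kcal/mol, four in five from -4.6 kcal/mol to -1.9 kcal/mol; this step's correction lies inside that range. With 3.3 kcal/mol taken off, the electronic barrier met the barrier with zero-point energy within 1.4 kcal/mol in at least four of five counted steps; the same serves for a further step of the class. 66.3 kcal/mol less 3.3 kcal/mol leaves 63.0 kcal/mol; computed: 62.3 kcal/mol; the gap, 0.7 kcal/mol, lies inside the margin.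

How often such an estimate holds was counted on some computed cases of the class; for further cases it may hold less often.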